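Read from the structures, the reactant has selenium bearing a methyl group and an oxygen, with a two-carbon chain running from it to a benzoyl group: `C[Se@@:8](=[O:2])[CH2:4][CH2:3]C(=O)c1ccccc1>>C[Se:8][OH:2].O=C(c1ccccc1)[CH:3]=[CH2:4]`. On the left, Se8 carries the methyl group, the doubly bonded oxygen O2 and the methylene carbon C4. C3, the neighbour of C4 along the chain, carries H3, a second hydrogen and the carbonyl carbon of the benzoyl group; that carbonyl carbon is joined in turn to the phenyl ring. The reacting atoms lie on one connected path: O2 on Se8, Se8 on C4, C4 on C3, C3 on H3. What has to change can be read by setting the two sides against each other. On the right, the former H3 stands on O2, so H3-O2 forms and H3-C3 breaks. Se8 no longer bears C4, so C4-Se8 breaks. C3 and C4 are joined by a double bond on the right, so C3-C4 rises to a double bond, while O2-Se8 drops to a single bond. Two bonds break and one forms, and all of these changes belong to the same step. O2 stays on Se8 and becomes the hydroxyl oxygen of `C[Se:8][OH:2]`, where Se8 still carries its methyl group. C3 and C4 end up in `[CH2:4]=[CH:3]C(=O)c1ccccc1`, with the benzoyl group still on C3 and C4 as a methylene end bearing both of its hydrogens. The new double bond stands directly next to the carbonyl group, and the phenyl ring takes no part in the changes as drawn. Se8 is drawn with a defined configuration on the left; on the right it has two neighbours and no such configuration. One molecule becomes two. At the saddle point between the two sides, the carbonyl group is s-cis to the forming C3-C4 double bond.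

No structure was relaxed in a solvent: each number there rests on single points at the gas-phase geometries and is set against the gas phase; energies are electronic, at B3LYP-D3(BJ)/def2-SVP, the barrier counted from the minimum at the reactant end of the path; 0.5 kcal/mol or less counts as about the same. The calculation gives the step a barrier of 10.6 kcal/mol in the gas phase. The conductor-like model raises the barrier by 1.5 kcal/mol in acetonitrile and raises it by 0.9 kcal/mol in toluene. SMD raises the barrier by 0.8 kcal/mol in acetonitrile and raises it by 0.5 kcal/mol in toluene: the second counts as about the same as in the gas phase. For acetonitrile SMD leaves the barrier 0.7 kcal/mol below the conductor-like model's, the larger of the two gaps between the models. By charge is meant the IAO charge. The named atoms are O2 and Se8 of the selenium group, the chain carbons C3 and C4, and the hydrogen H3: H3-O2 forms, H3-C3 and C4-Se8 break, C3-C4 rises to a double bond, and O2-Se8 drops to a single bond. The named atoms bear 0.29 e less charge, whatever its sign, at the transition state than at the reactant end of the path. Of every 100 steps computed alike whose named atoms bear over 0.10 e less charge, signs aside, at the transition state, acetonitrile in the conductor-like model lowers the barrier in 30, leaves it about the same in 35 and raises it in 35: this step is one of the 35 with the higher barrier; in SMD acetonitrile raises this step's barrier.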